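`CC[C:5](C)=[N+:7]=[N-:4].CC(=O)O[CH:3]=[CH2:2]`

At the saddle point the reacting atoms C5, N7, N4, C2 and C3 form a ring of five atoms, and every bond change of this reaction lies in that ring: `CC[C:5](C)=[N+:7]=[N-:4].CC(=O)O[CH:3]=[CH2:2]>>CC[C@@:5]1(C)[N:7]=[N:4][CH2:2][C@H:3]1OC(C)=O`.

The step drawn here, read from left to right, is a 1,3-dipolar cycloaddition of a diazo compound to an alkene.

The diazo compound is `CC[C:5](C)=[N+:7]=[N-:4]`. Its carbon, C5, carries a methyl group and an ethyl group and has no hydrogen. C5 is double-bonded to N7, and N7 is double-bonded to N4, the end atom of the chain. As drawn, N7 has a formal positive charge and N4 a formal negative charge, and the molecule as a whole is neutral.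

The alkene is `[CH2:2]=[CH:3]OC(C)=O`, vinyl acetate. Its double bond joins C3 to C2. C3 carries one hydrogen and the oxygen that links it to the ester group. C2 is a methylene end with two hydrogens.

Two bonds form between the molecules. C5-C3 forms, joining the carbon with the methyl and ethyl groups to the oxygen-bearing carbon of the alkene. N4-C2 forms, joining the end nitrogen to the methylene end. C5-N7 drops to a single bond, and C3-C2 drops to a single bond. N7 and N4 are joined by a double bond in both drawings, and their formal charges are absent from the drawn product.

The product, `CC[C@@:5]1(C)[N:7]=[N:4][CH2:2][C@H:3]1OC(C)=O`, is one neutral molecule with a new five-membered ring that holds both nitrogens. C5 now bears the methyl group, the ethyl group, N7 and C3. C3 bears the acetate oxygen, one hydrogen, C5 and C2. C2 is a methylene group between C3 and N4. The drawing gives a defined configuration at C5 and at C3.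

Both barriers count from the separated molecules, at B3LYP-D3(BJ)/def2-SVP, with geometries and harmonic frequencies of that level, as ideal gases at 298.15 K and 1 atm each; in this class two molecules meet at the saddle point. A Gibbs free energy of activation adds to the electronic barrier the changes in zero-point energy, thermal enthalpy and, times minus the temperature, entropy. The barrier goes from 7.6 kcal/mol in electronic energy to 23.0 kcal/mol in free energy: by +15.4 kcal/mol. By itself the entropy term is +14.6 kcal/mol: two molecules that moved freely are one unit at the saddle point, and that motion is now vibration. 641 reactions of the class are counted: their median correction is +14.4 kcal/mol, and four of five run from +13.4 kcal/mol to +15.5 kcal/mol; here it lies inside that range. A margin of 1.1 kcal/mol around the electronic barrier plus 14.4 kcal/mol took in at least four in five of these reactions: keep it for a further reaction. For this reaction the sum is 22.0 kcal/mol, the computed barrier 23.0 kcal/mol: a gap of 1.0 kcal/mol, inside the margin.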